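`CCC[C:8](=O)[O:6]/[C:2](C)=[CH:5]\[C:9](CC)=[O:7]`

O7-C8 forms and O6-C8 breaks: that is the one bond made and the one bond broken, and both belong to the same carbon, C8, the carbonyl carbon of a butanoyl group. In the same step, C9-C5 rises to a double bond, C2-O6 rises to a double bond, O7-C9 drops to a single bond and C5-C2 drops to a single bond. The whole change is drawn as `CCC[C:8](=O)[O:6]/[C:2](C)=[CH:5]\[C:9](CC)=[O:7]>>CCC[C:8](=O)[O:7]/[C:9](CC)=[CH:5]\[C:2](C)=[O:6]`.

The reactant, `CCC[C:8](=O)[O:6]/[C:2](C)=[CH:5]\[C:9](CC)=[O:7]`, is an ester of butanoic acid. Its acid part is C8 with a carbonyl oxygen and a propyl chain, and its ester oxygen, O6, stands on C2. C2 carries a methyl group and is doubly bonded to C5. C5 bears one hydrogen and links C2 to C9. C9 is a ketone carbon, carrying an ethyl group and O7 as its carbonyl oxygen. The five atoms O6, C2, C5, C9 and O7 make up the chain along which the change runs, and C8 passes from one end of that chain to the other.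

The product, `CCC[C:8](=O)[O:7]/[C:9](CC)=[CH:5]\[C:2](C)=[O:6]`, is an isomer of the reactant and again an ester of butanoic acid. C8 keeps its carbonyl oxygen and its propyl chain, and its ester oxygen is now O7, which stands on C9. C9 keeps the ethyl group, and C5 keeps its hydrogen. C2 keeps the methyl group and, with O6 as its carbonyl oxygen, forms an acetyl group on C5. The two ends have exchanged their roles: the end with the ethyl group now carries the ester, and the end with the methyl group is now the ketone. The propyl chain, the methyl group and the ethyl group carry no bond change as drawn.

38 reactions that we have computed ourselves make up a card of this reaction's class: each, as drawn, a 1,5-shift of an acyl group between the two oxygens of an enol ester of a 1,3-dicarbonyl compound, each with a path that joins its two ends; all of them start from an enol formate, acetate or other ester formed at the acetyl group of a 1,3-diketone, or an enol acetate formed at the formyl group of a 3-oxoaldehyde, and have 9 to 13 non-hydrogen atoms in all; of this reaction the same holds, and the card was counted without it. A barrier counts from the minimum at the reactant end of the path; all energies are electronic, at ωB97M-V/def2-TZVP//B3LYP-D3(BJ)/def2-SVP in the gas phase. From 11.6 kcal/mol to 15.7 kcal/mol run the middle eight tenths of the card's barriers; their median, 14.3 kcal/mol, is what the card estimates for this reaction. With each member left out in turn, the median of the others misses its barrier by 1.5 kcal/mol on the mean and comes within two kcal/mol for 71% of them. Computed for this reaction itself, the barrier is 14.8 kcal/mol. Against the card's middle eight tenths this barrier lies inside the span. The estimate missed by 0.5 kcal/mol, too low; that is smaller than the card's mean error of 1.5 kcal/mol. At the saddle point, for O7-C8 the card's middle eight tenths run from 1.67 Å to 1.77 Å; the median of all, 1.74 Å, is the estimate; the calculated length, 1.74 Å, lies 0.00 Å from it; for O6-C8 the card's middle eight tenths run from 1.67 Å to 1.78 Å; the median of all, 1.74 Å, is the estimate; the calculated length, 1.76 Å, lies 0.02 Å from it. The saddle point is central, judged by how far the bond changes have come.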